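Student: How high is the barrier when the hydroxymethyl carbon of this amidine shifts from carbon to nitrogen, and what does the saddle point look like?

Let us begin with what the forecaster could see, and what not. It had the two drawn structures, the list of bonds that change, the level and the medium. It had no number of the calculation. The reaction is `C/[N:6]=[C:7](\N)[CH:8](C)[CH2:2]O>>C[N:6](/[C:7](N)=[CH:8]\C)[CH2:2]O`. In the reactant `C/[N:6]=[C:7](\N)[CH:8](C)[CH2:2]O`, C2 bears the hydroxyl group and is bonded to C8. C8 is bonded to C7, and C7 is doubly bonded to N6, which bears a methyl group. In the product `C/[CH:8]=[C:7](/N)[N:6](C)[CH2:2]O`, C2 is bonded to N6. Between the two pictures C8-C2 breaks and C2-N6 forms. C7-N6 drops to a single bond, and C8-C7 rises to a double bond. No hydrogen changes its place. The reacting atoms C2, C8, C7 and N6 make a ring of four atoms at the transition state.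

Now the reasoning from the structures alone. The forecaster reasoned that a ring of four atoms is a costly shape for a carbon shift, and it reasoned that such a shift is disfavoured by its orbitals. It expected some relief from the lone pair on N6, from the amino group on C7 and from the oxygen on C2, which could support positive charge on the shifting carbon. The forecaster pictured something like a tight ion pair at the saddle point. The barrier should therefore stay very high even with that relief. The forecaster judged the product to be somewhat less stable than the reactant, so it expected a central transition state. Both partial bonds should be long, and the breaking bond was expected to be a little longer than the forming one, because the forecaster thought of carbon-carbon bonds as longer than carbon-nitrogen bonds to begin with.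

Next comes the geometry of the saddle point. The calculation gives lengths of 2.18 Å for C2-N6 and 2.49 Å for C8-C2 at the transition state. A word on the quantities that follow: charges are IAO charges and bond orders are Wiberg bond orders in the IAO basis, at B3LYP-D3(BJ)/def2-SVP on the data set's geometries. The calculation gives C2-N6 with a bond order of 0.37 at the transition state and C8-C2 with a bond order of 0.33. The two bonds of the amidine unit appear as C8-C7 with a bond order of 1.25 and C7-N6 with a bond order of 1.45. On how far each has come: C2-N6 stands at 37% of its change in bond order, and C8-C2 stands at 67% of its change in bond order. At the transition state, C2-N6 is less advanced than C8-C2. On average the two forming and breaking bonds stand at 52% of their change in bond order at the transition state. On the ion-pair question, the calculation gives a charge of 0.05 e on C2, a charge of -0.34 e on C8 and a charge of -0.37 e on N6.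

Now the energies need a convention: energies are given in electronic energy at B3LYP-D3/TZVP in the gas phase, unless something else is named, and a barrier is counted from the reactant as the data set optimised it on its own. The RGD1 data set reports no path followed from this saddle point at a DFT level; it assigned the saddle point to this reaction with a trained classifier; the energies, at B3LYP-D3/TZVP, are the set's own, and the bond orders and charges are ours, at B3LYP-D3(BJ)/def2-SVP on the set's geometries. For the shift from C8 to N6 the calculation gives a barrier of 91.2 kcal/mol in electronic energy at B3LYP-D3/TZVP in the gas phase (above the reactant as the data set optimised it on its own). For the two sides the calculation gives a reaction energy in electronic energy at B3LYP-D3/TZVP in the gas phase (between the molecules of the two sides, each as the data set optimised it on its own) that comes to 18.3 kcal/mol. For the back reaction the calculation gives a reverse barrier of 72.9 kcal/mol in electronic energy at B3LYP-D3/TZVP in the gas phase (above the product as the data set optimised it on its own).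

That leaves the verdicts, item by item. On the forming bond: the blind forecast of 2.05 Å for C2-N6 at the transition state came out 0.13 Å too short, which counts as a hit. On the breaking bond: the forecast of 2.15 Å for C8-C2 came out 0.34 Å too short. On the look of the saddle point: the blind forecast that the transition state would be central holds: the transition state is central. On the height: the blind forecast of 57.0 kcal/mol for the barrier in electronic energy at B3LYP-D3/TZVP in the gas phase (above the reactant as the data set optimised it on its own) came out 34.2 kcal/mol too low.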